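We begin with what the forecaster had in front of it: the structures, the bonds that change, the level, the medium and the question asked. It had no number from the calculation, neither a length nor an energy. So let us put the step on the board exactly as it was drawn: `COC(=O)C[C:2](/[CH:7]=[CH:6]/COC[CH:1]=[CH2:8])=[CH2:9]>>COC(=O)C[C:2]1=[CH:7][C@H:6]2COC[C@H:1]2[CH2:8][CH2:9]1`.

As drawn, from left to right, this step is an intramolecular Diels-Alder reaction.

Let us read the drawing slowly. The diene runs through C9, C2, C7 and C6, with C9 as a methylene end. C6 carries a tether of a methylene, an oxygen and a methylene, and that tether ends at C1. C1 and C8 are the two carbons of the terminal alkene, so C8 is a second methylene end. C2 also carries a methylene that leads to the ester group. Two bonds form, C6-C1 and C9-C8. C7-C2 rises to a double bond, and C6-C7, C2-C9 and C1-C8 each drop to a single bond. The product as drawn holds a six-membered carbocycle fused to a five-membered ring with the oxygen in it.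

Now for the reasoning from the structures alone. The forecaster reasoned that neither partner was strongly activated. It thought the dienophile was a plain terminal alkene. It judged that the ester group would polarize the diene little, since a saturated carbon links it to C2. The forecaster argued that the short tether should organize the reacting ends beforehand, so the barrier would sit somewhat under that of an unactivated pair. The forecaster expected the tether to keep C6-C1 tight, and C9-C8 between the two methylene ends should stay longer. It pictured both distances as remaining well above a final single bond, with both new bonds clearly developing. The forecaster concluded that the transition state should stand in the middle of the path.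

Now we turn to the calculation. Before the first energy goes on the board, we need one convention: unless the sentence names something else, read every energy as electronic energy at ωB97M-V/def2-TZVP on geometries from B3LYP-D3(BJ)/def2-SVP in the gas phase and every barrier as measured from the reactant at its lowest located minimum. How much does the surrounding medium move the climb? Going from the gas phase to a conductor-like polarizable continuum model of acetonitrile at B3LYP-D3(BJ)/def2-SVP, in electronic energy, raises the barrier, counted from the reactant at its lowest located minimum, by 1.1 kcal/mol. Going from the gas phase to a conductor-like polarizable continuum model of toluene at B3LYP-D3(BJ)/def2-SVP, in electronic energy, moves the barrier, counted from the reactant at its lowest located minimum, by 0.6 kcal/mol: the two values count as about the same.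

How high is the climb itself, across the functionals? With the saddle point and the minima on both sides kept as optimised at B3LYP-D3(BJ)/def2-SVP, the barrier in electronic energy above the reactant at its lowest located minimum in the gas phase comes to 18.0 kcal/mol at B3LYP-D3(BJ)/def2-SVP, 22.4 kcal/mol at M06-2X/6-311+G(d,p), 23.6 kcal/mol at M06-2X/def2-TZVP, 15.8 kcal/mol at PBE0-D3(BJ)/def2-SVP and 24.0 kcal/mol at ωB97M-V/def2-TZVP. The blind forecast of 27.0 kcal/mol for the barrier in electronic energy above the reactant at its lowest located minimum at ωB97M-V/def2-TZVP//B3LYP-D3(BJ)/def2-SVP in the gas phase turned out 3.0 kcal/mol too high. Beyond the barrier lies the product, with a -41.9 kcal/mol reaction energy at ωB97M-V/def2-TZVP//B3LYP-D3(BJ)/def2-SVP in the gas phase, in electronic energy, between the reactant and the product, each at its lowest located minimum.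

What does the route between the two ends look like? The path has a single stage.

How far apart are the reacting carbons at the top? We take the new bond of the oxygen ring to begin with. The optimised structure has a C6-C1 distance of 2.31 Å at the transition state. The forecast of 2.15 Å for C6-C1 turned out 0.16 Å too short. The same bond ends with a C6-C1 distance of 1.55 Å at the product end of the path.

The other new bond joins the two methylene ends. Here the calculation has a C9-C8 distance of 2.20 Å at the transition state. The forecast of 2.35 Å for C9-C8 turned out 0.15 Å too long, which counts as a hit. But the guess that C9-C8 would stay longer than C6-C1 does not hold: at the transition state C9-C8 is the shorter of the two. This bond ends with a C9-C8 distance of 1.53 Å at the product end of the path.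

Next we go to bond orders, and by bond order is meant the Wiberg bond order in the IAO basis, by charge the IAO charge, at B3LYP-D3(BJ)/def2-SVP. The bond order of C6-C1 at the transition state, 0.30, is smaller than that of C9-C8, 0.39. Along the diene we find a C7-C2 bond order of 1.34 at the transition state, a C6-C7 bond order of 1.52 and a C2-C9 bond order of 1.47. The alkene has a C1-C8 bond order of 1.54.

So where on the path does the top lie? C6-C1 stands at 30% of its change in bond order, and C9-C8 stands at 38% of its change in bond order. The two forming bonds have made 34% of their change in bond order on average. The blind forecast that the transition state would be central does not hold: the transition state is early.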